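`C[C@:6](N)([OH:1])[C:8](O)(O)O`

In the reactant, a chain of three carbons, the middle carbon C6 carries a methyl group, an amino group and the hydroxyl group of O1 and H1, and it is a stereocentre as drawn; its neighbour C8, at the end of the chain, carries three hydroxyl groups of its own: `C[C@:6](N)([OH:1])[C:8](O)(O)O>>O[CH:8](O)O.C[C:6](N)=[O:1]`. A class here gathers steps in which the same bonds change; in this step a carbon-hydrogen bond forms, a carbon-carbon bond breaks, a hydrogen-oxygen bond breaks and a carbon-oxygen single bond becomes a double bond; its fellow members are steps that start from one molecule, from two public data sets, recomputed here. The sorting looks at the changing bonds and at which of them share an atom, at nothing beyond in the molecule; the members hold up to 10 non-hydrogen atoms. The four reacting atoms already stand in one chain in the reactant: H1 on O1, O1 on C6, C6 on C8. H1 is the only hydrogen among them. C6 bears one oxygen and one nitrogen, while C8 bears three oxygens and no hydrogen. No atom in the drawing bears a formal charge. O1-H1 breaks, and C8-H1 forms at the other end of that chain. C8-C6, the bond joining the two carbons that bear oxygen, breaks in the same step, dividing one molecule into two. C6-O1 rises to a double bond. At the saddle point H1, O1, C6 and C8 form a ring of four atoms. The two products are methanetriol, `O[CH:8](O)O`, where C8 now bears the former H1, and acetamide, `C[C:6](N)=[O:1]`, where C6 now bears the carbonyl oxygen O1. C6 is no longer a stereocentre. Both barriers count from the minimum at the reactant end of the path, at B3LYP-D3(BJ)/def2-SVP in the gas phase, with geometries and harmonic frequencies of that level; in this class one molecule passes through the saddle point. The zero-point energy is the vibrational energy left at absolute zero; the saddle point's share less the starting point's is added to the electronic barrier. In electronic energy the barrier is 69.9 kcal/mol, with zero-point energy 64.9 kcal/mol: this step's correction comes to -5.0 kcal/mol. Four in five of 191 counted steps of the class show a correction from -5.7 kcal/mol to -3.9 kcal/mol, median -4.9 kcal/mol; this step's correction lies inside that range. For a further step of the class: its electronic barrier less 4.9 kcal/mol, margin 1.0 kcal/mol: enough in at least four of five counted steps. On this step the rule predicts 65.0 kcal/mol, the calculation finds 64.9 kcal/mol, 0.1 kcal/mol away, inside the margin.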